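In `C1CC[CH:6]=[N+:4]([O-:9])C1`, N4 carries the oxygen O9 with its negative charge, and C6, double-bonded to N4, carries one hydrogen and a ring methylene. A second ring methylene sits on N4 and closes a six-membered ring of five carbons and one nitrogen. In `C[N:5]=[CH2:3]`, N5 carries a methyl group, and C3, double-bonded to N5, is a methylene end with two hydrogens. The whole step is drawn as `C1CC[CH:6]=[N+:4]([O-:9])C1.C[N:5]=[CH2:3]>>C[N:5]1[C@@H:6]2CCCC[N:4]2[O:9][CH2:3]1`. The step drawn here, read from left to right, is a 1,3-dipolar cycloaddition of a nitrone to an imine.

Two bonds form: C6-N5 and O9-C3. C6-N4 drops to a single bond, and N5-C3 drops to a single bond. The drawn product, `C[N:5]1[CH2:3][O:9][N:4]2CCCC[C@@H:6]12`, is neutral, with the positive charge on N4 and the negative charge on O9 gone. It has a five-membered ring of N5, C6, N4, O9 and C3, which shares the C6-N4 bond with the six-membered ring. C6 now bears hydrogen, N4, N5 and the ring methylene, and it is drawn as a stereocentre. C3 is a methylene between N5 and O9.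

The zero of every barrier is the separated molecules; the level is B3LYP-D3(BJ)/def2-SVP throughout, and the kind of energy is electronic; a solvent model enters by single points alone, on the geometries optimised in the gas phase. The barrier of this step is 3.8 kcal/mol in the gas phase, 5.9 kcal/mol in a conductor-like polarizable continuum model of toluene; that makes a shift of +2.1 kcal/mol. Taking the 63 counted steps of the class together, the shifts centre on a median of +1.9 kcal/mol, with eight of ten inside +1.2 kcal/mol to +2.5 kcal/mol; this step is one of the counted; it lies within that span. With a further step of the class in view, add 1.9 kcal/mol to its barrier in the gas phase to estimate the one in the conductor-like model of toluene, plus or minus 0.7 kcal/mol, the farthest that the span runs from its median; the margin takes up the spread of the shift: how near a continuum model comes to a real solvent is another matter. With this step's own numbers the rule reads 3.8 kcal/mol plus 1.9 kcal/mol, or 5.7 kcal/mol, and the calculation in the conductor-like model of toluene has 5.9 kcal/mol, so that 0.2 kcal/mol lies between the two, inside the margin; the barrier in the gas phase, left as it is, lies 2.1 kcal/mol from the value computed in the conductor-like model of toluene.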